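Let us begin at the reactant end of the path, where every bond stands as drawn on the board: `CC(=O)/[CH:1]=[N+:4](/C)[O-:2].C/[N:7]=[CH:3]/CC(F)(F)F>>CC(=O)[C@@H:1]1[N:4](C)[O:2][N:7](C)[C@H:3]1CC(F)(F)F`. As drawn, from left to right, this step is a 1,3-dipolar cycloaddition of a nitrone to an imine. This way round is one of two ways in which these two partners could add; calculation alone does not settle which way such partners take in an experiment.

Take the left partner, `CC(=O)/[CH:1]=[N+:4](/C)[O-:2]`, atom by atom. C1 bears a hydrogen and a carbonyl group and is double-bonded to N4. N4 carries a methyl group and a formal positive charge, and O2 is attached to N4 with a formal negative charge. The right partner, `C/[N:7]=[CH:3]/CC(F)(F)F`, has a double bond between C3 and N7. N7 carries a methyl group. C3 carries a hydrogen and a methylene group, and that methylene holds the trifluoromethyl group.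

Now we draw the product, `CC(=O)[C@@H:1]1[N:4](C)[O:2][N:7](C)[C@H:3]1CC(F)(F)F`. Two bonds form, C1-C3 and O2-N7. C1-N4 drops to a single bond, and C3-N7 drops to a single bond. The ring as drawn has five atoms, running C1, N4, O2, N7, C3 and back to C1, and the drawn product carries no formal charges. The transition state we follow here is exo, with the carbonyl group on C1 turned s-trans to the reacting C1-N4 double bond.

We need two conventions on the board. What follows is electronic energy at B3LYP-D3(BJ)/def2-SVP in the gas phase, with each barrier counted from the complex of the two partners, wherever nothing else is named. By bond order is meant the Wiberg bond order in the IAO basis.

Our eyes go to the two pairs of atoms that meet, C1 with C3 and O2 with N7. 49% of the way along the stretch of the path in which the bonds change, the electronic energy at B3LYP-D3(BJ)/def2-SVP in the gas phase lies 31.0 kcal/mol above the complex of the two partners; C1-C3 measures 2.01 Å (bond order 0.43), O2-N7 measures 2.18 Å (0.28). C1 is the carbon with the carbonyl group, and C3 is the carbon with the methylene group.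

Where does the transition state lie? The transition state lies at 55% of the stretch of the path in which the bonds change. How high is the barrier? The calculation gives a 31.5 kcal/mol barrier at B3LYP-D3(BJ)/def2-SVP in the gas phase, in electronic energy, above the complex of the two partners. Beside it stands a 33.0 kcal/mol barrier at ωB97M-V/def2-TZVP//B3LYP-D3(BJ)/def2-SVP in the gas phase, in electronic energy, above the complex of the two partners. How far have the two forming bonds come at the transition state? At the transition state the two forming bonds stand, on average, at 47% of their change in bond order; under 40% counts as early and over 60% as late, so it is central; the per cent of the stretch measures something else, the place on the way. The path runs in one stage.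

We return once more to C1-C3 and O2-N7. 97% of the way along the stretch of the path in which the bonds change, the electronic energy at B3LYP-D3(BJ)/def2-SVP in the gas phase lies 21.7 kcal/mol above the complex of the two partners; C1-C3 measures 1.58 Å (bond order 0.91), O2-N7 measures 1.64 Å (0.79). The path goes on beyond the point at 97% of that stretch: the energy there is still 5.5 kcal/mol above the minimum at the product end of the path. The step has a 16.2 kcal/mol reaction energy at B3LYP-D3(BJ)/def2-SVP in the gas phase, in electronic energy, between the minima at the two ends of the path.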